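`Br[c:8]1o[cH:6][cH:3][cH:4]1.C=C[CH:2]=[O:9]`

Ring of six atoms at the transition state, where all the bond changes happen: C8, C4, C3, C6, O9 and C2, in that order around the ring. The approach taken here is exo.

Four of those atoms come from `Br[c:8]1o[cH:6][cH:3][cH:4]1`. This is a furan, a five-membered ring with one oxygen. That oxygen carries no label and is bonded to both C8 and C6. Bromine sits on C8, and C6, C3 and C4 each carry one hydrogen. In the Kekulé drawing, C8-C4 and C3-C6 are the double bonds and C4-C3 is the single bond between them.

The remaining two atoms come from `C=C[CH:2]=[O:9]`, acrolein. It is an aldehyde, with C2 double-bonded to O9. C2 also carries a hydrogen and a vinyl group.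

Two bonds form and none breaks. C8-C2 forms, joining the bromine-bearing carbon to the aldehyde carbon, and C6-O9 forms, joining the opposite furan carbon to the aldehyde oxygen. In the same step, C8-C4, C3-C6 and C2-O9 each drop to a single bond, and C4-C3 rises to a double bond.

The product is `C=C[C@@H:2]1[O:9][C@H:6]2[CH:3]=[CH:4][C@:8]1(Br)O2`, a bridged bicycle with C8 and C6 as bridgeheads. Three bridges connect them: the furan oxygen alone, the C4 and C3 pair, and the C2 and O9 pair. Bromine stays on C8, which now has four single bonds: to bromine, the bridging oxygen, C4 and C2. C6 keeps its hydrogen and now carries two oxygens, the bridging one and O9. The vinyl group stays on C2, its own double bond unchanged, right next to the bromine-bearing bridgehead.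

32 reactions that we have computed ourselves make up a card of this reaction's class: each, as drawn, a hetero-Diels-Alder reaction of a diene with a heterodienophile, each with a path that joins its two ends; all of them are computed here along the path that takes the exo approach, and pair a furan with an aliphatic aldehyde. A barrier counts from the separated molecules; all energies are electronic, at ωB97M-V/def2-TZVP//B3LYP-D3(BJ)/def2-SVP in the gas phase. From 15.7 kcal/mol to 29.3 kcal/mol run the middle eight tenths of the card's barriers; the median of all is 26.4 kcal/mol. How far such an estimate carries, the members show: left out in turn and given the median of the others, they are missed by 4.7 kcal/mol on the mean; for 38% of them the estimate lies within two kcal/mol. For this reaction the estimate, the median of the other members, is 26.5 kcal/mol. The barrier from the calculation itself is 26.1 kcal/mol. Against the card's middle eight tenths this barrier lies inside the span. The estimate missed by 0.4 kcal/mol, too high; that is smaller than the card's mean error of 4.7 kcal/mol. At the saddle point, C8-C2 measures 1.82 Å to 1.96 Å in eight of ten of the card's reactions, 1.86 Å by the card's estimate and 2.00 Å in the calculation; C6-O9 measures 1.90 Å to 2.10 Å in eight of ten of the card's reactions, 2.01 Å by the card's estimate and 1.85 Å in the calculation. By how far its bonds have changed, this is a central transition state.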